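`C[C:8]#[N+:5][O-:7].CC(=O)O[C:3]1=[CH:2]CCC1`

Five atoms carry the whole change: C8, N5 and O7 of `C[C:8]#[N+:5][O-:7]` and the two alkene carbons C3 and C2 of `CC(=O)O[C:3]1=[CH:2]CCC1`, and at the saddle point these reacting atoms form a ring of five. In the oxide, C8 bears a methyl group and a triple bond to N5, which has a formal positive charge, while O7 has the negative one. In the other molecule, C3 bears the acetoxy group and C2 a hydrogen, and both belong to a carbocycle. The product `CC(=O)O[C@@:3]12CCC[C@@H:2]1[O:7][N:5]=[C:8]2C` shows what has to happen. C8-C3 forms and O7-C2 forms. C8-N5 drops to a double bond and C3-C2 drops to a single bond. The new heterocycle shares the edge C3-C2 with the carbocycle, so the product is bicyclic, and the acetoxy group ends up on a ring-fusion carbon that has no hydrogen left.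

The saddle point and the minima on both sides of it were optimised at B3LYP-D3(BJ)/def2-SVP; each further level is a single point on those structures. How high is the barrier, and how does the number differ between the levels? As a convention, what follows is electronic energy at B3LYP-D3(BJ)/def2-SVP in the gas phase wherever nothing else is named, with each barrier counted from the separated molecules.

The dispersion term comes as an item of its own: at B3LYP-D3(BJ)/def2-SVP, in electronic energy, the D3(BJ) dispersion term lowers the barrier, counted from the separated molecules, by 8.5 kcal/mol. Next the levels that differ from the geometry's own, taken by name. Going from B3LYP-D3(BJ)/def2-SVP to M06-2X/6-311+G(d,p)//B3LYP-D3(BJ)/def2-SVP, in electronic energy in the gas phase, raises the barrier, counted from the separated molecules, by 4.7 kcal/mol. Going from B3LYP-D3(BJ)/def2-SVP to PBE0-D3(BJ)/def2-TZVP//B3LYP-D3(BJ)/def2-SVP, in electronic energy in the gas phase, raises the barrier, counted from the separated molecules, by 2.9 kcal/mol. For the remaining pair of levels, going from B3LYP-D3(BJ)/def2-SVP to ωB97X-D/def2-SVP//B3LYP-D3(BJ)/def2-SVP, in electronic energy in the gas phase, raises the barrier, counted from the separated molecules, by 3.7 kcal/mol, and going from B3LYP-D3(BJ)/def2-SVP to ωB97X-D/def2-TZVP//B3LYP-D3(BJ)/def2-SVP, in electronic energy in the gas phase, raises the barrier, counted from the separated molecules, by 6.5 kcal/mol.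

What does the addition release? The geometry's own level yields a -45.7 kcal/mol reaction energy in electronic energy between the separate, relaxed molecules of the two sides at B3LYP-D3(BJ)/def2-SVP in the gas phase. With the dispersion term left out the result is a -36.9 kcal/mol reaction energy in electronic energy between the separate, relaxed molecules of the two sides at B3LYP/def2-SVP//B3LYP-D3(BJ)/def2-SVP in the gas phase. The next two single points lead to a -51.3 kcal/mol reaction energy in electronic energy between the separate, relaxed molecules of the two sides at M06-2X/6-311+G(d,p)//B3LYP-D3(BJ)/def2-SVP in the gas phase and a -48.5 kcal/mol reaction energy in electronic energy between the separate, relaxed molecules of the two sides at PBE0-D3(BJ)/def2-TZVP//B3LYP-D3(BJ)/def2-SVP in the gas phase. The remaining pair comes out as a -51.5 kcal/mol reaction energy in electronic energy between the separate, relaxed molecules of the two sides at ωB97X-D/def2-SVP//B3LYP-D3(BJ)/def2-SVP in the gas phase and a -47.5 kcal/mol reaction energy in electronic energy between the separate, relaxed molecules of the two sides at ωB97X-D/def2-TZVP//B3LYP-D3(BJ)/def2-SVP in the gas phase.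

For the barriers themselves, with the saddle point and the minima on both sides kept as optimised at B3LYP-D3(BJ)/def2-SVP, the barrier in electronic energy above the separated molecules in the gas phase comes to 11.1 kcal/mol at B3LYP-D3(BJ)/def2-SVP, 19.5 kcal/mol at B3LYP/def2-SVP, 15.7 kcal/mol at M06-2X/6-311+G(d,p), 13.9 kcal/mol at PBE0-D3(BJ)/def2-TZVP, 14.8 kcal/mol at ωB97X-D/def2-SVP and 17.5 kcal/mol at ωB97X-D/def2-TZVP.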